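`CO[C:7]1=[N:5][C@H:8](C2OCCO2)[CH2:1]1>>CO[C:7](/[N:5]=[CH:8]/C1OCCO1)=[CH2:1]`

`CO[C:7]1=[N:5][C@H:8](C2CCC2)[CH2:1]1>>CO[C:7](/[N:5]=[CH:8]/C1CCC1)=[CH2:1]`

As drawn, from left to right, either reaction is a four-electron ring opening of a 1-azetine.

The 1,3-dioxolan-2-yl member and the cyclobutyl member share one reacting core. Each reactant holds a four-membered ring of one nitrogen atom and three carbon atoms. Around that ring stand C1, a methylene carbon; C7, which carries a methoxy group; N5, doubly bonded to C7; and C8, which carries one hydrogen and the group that varies. The same bond changes are drawn for both reactions: C1-C8 breaks, C1-C7 rises to a double bond, C7-N5 drops to a single bond and N5-C8 rises to a double bond. No bond forms between atoms that start unbonded. The one group that differs sits directly on C8, an atom that loses its bond to C1 and stays bonded to that group. In the 1,3-dioxolan-2-yl member, the group is a five-membered ring of three carbon atoms and two oxygen atoms, attached through the carbon between the two oxygens. In the cyclobutyl member, it is a saturated four-membered carbon ring. Each product is an open chain: the methylene end C1 is doubly bonded to C7, C7 bears the methoxy group and is singly bonded to N5, and N5 is doubly bonded to C8, which bears one hydrogen and the group of its member.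

One set of geometries, from the gas phase, serves both media; a barrier means, for both members, the height above the reactant at its lowest located minimum; gaps of 1.0 kcal/mol or less are left uncalled; the kind of energy and the level stay the same throughout: electronic energy, at B3LYP-D3(BJ)/def2-SVP. In the gas phase, the 1,3-dioxolan-2-yl member has a barrier of 38.1 kcal/mol and the cyclobutyl member one of 35.4 kcal/mol: the two lie 2.7 kcal/mol apart, and the cyclobutyl member has the lower barrier. The 1,3-dioxolan-2-yl member's barrier stands at 38.0 kcal/mol and the cyclobutyl member's at 35.3 kcal/mol in a conductor-like polarizable continuum model of acetonitrile: the cyclobutyl member has the lower one, by 2.7 kcal/mol. The change from the gas phase to the conductor-like model of acetonitrile moves the 1,3-dioxolan-2-yl member's barrier by -0.1 kcal/mol and the cyclobutyl member's by -0.1 kcal/mol: taken as the cyclobutyl member's barrier less the 1,3-dioxolan-2-yl member's, the gap is -2.7 kcal/mol before the change and after, no move to the tenth. Among 399 counted pairs that 336 reactions of the class form, by size, the median move is 0.4 kcal/mol for a barrier and 0.4 kcal/mol for a gap, and eight gaps of ten move by 0.9 kcal/mol or less; counted over the 266 pairs whose gap is called in the gas phase: the same order in the conductor-like model of acetonitrile in 248, the other order in none, too close to call in 18; this pair is among those counted. With a further pair of the class in view, the gap in the gas phase carries over to the conductor-like model of acetonitrile as it is, within 0.9 kcal/mol in eight cases of ten; a barrier by itself moves by 0.4 kcal/mol in the median, no further than a gap (0.4 kcal/mol); these numbers are on the change of medium alone, not on how true the continuum model is. Worked on this pair: a move of 0.0 kcal/mol, within the 0.9 kcal/mol that eight of ten keep; the cyclobutyl member has the lower barrier in the gas phase and in the conductor-like model of acetonitrile alike: the order holds.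

How often such an estimate holds was counted on some computed cases of the class; for further cases it may hold less often.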